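Which bonds change in the step `C=[C:1]1[O:4][C:2](=O)[C@@:6]1(C)C(F)(F)F>>C=[C:1]=[O:4].C[C:6](C(F)(F)F)=[C:2]=O`, and what barrier does the calculation give for it?

C6-C1 and C2-O4 have to be broken, and O4-C1 and C6-C2 each rise to a double bond. The step drawn here, read from left to right, is a [2+2] cycloreversion of a 4-alkylidene beta-lactone to two ketenes.

The reactant `C=[C:1]1[O:4][C:2](=O)[C@@:6]1(C)C(F)(F)F` is a four-membered ring of C1, O4, C2 and C6. C1 carries the exocyclic methylene group and is bonded to O4 and C6. C2 is the lactone carbon: it bears an exocyclic oxygen through a double bond and links O4 to C6. C6 is the one stereocentre of the reactant, and beside its two ring bonds it holds a methyl group and a trifluoromethyl group. One product is `C=[C:1]=[O:4]`, the unsubstituted ketene, built from the methylene carbon, C1 and O4. The other, `C[C:6](=[C:2]=O)C(F)(F)F`, holds C2 with its exocyclic oxygen and C6 with the methyl and trifluoromethyl groups, and there C6 is a stereocentre no longer.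

No structure was relaxed in a solvent model: each such model acts on the gas-phase geometries as they are; barriers are heights above the reactant at its lowest located minimum; one level serves throughout, B3LYP-D3(BJ)/def2-SVP, and the energies are electronic. For this step the calculation gives a barrier of 53.2 kcal/mol in the gas phase and of 51.1 kcal/mol in a conductor-like polarizable continuum model of acetonitrile; the shift with the change of medium is -2.1 kcal/mol. With 55 steps of this class counted, the shifts centre on a median of -4.7 kcal/mol, with eight of ten inside -7.1 kcal/mol to -2.9 kcal/mol; this step is one of the counted; it lies above that span. When a further step of the class is taken up, the class's rule gives that step's barrier in the conductor-like model of acetonitrile as the one in the gas phase less 4.7 kcal/mol, the margin being 2.4 kcal/mol (so far does the span reach from its median); the margin takes up the spread of the shift: how near a continuum model comes to a real solvent is another matter; the margin of this class is larger than half of its median shift (2.4 kcal/mol against 4.7 kcal/mol): in eight of ten counted steps the barrier shifts the same way, by -7.1 kcal/mol at one end and -2.9 kcal/mol at the other. On the present step 53.2 kcal/mol less 4.7 kcal/mol comes out at 48.5 kcal/mol; the calculation in the conductor-like model of acetonitrile gives 51.1 kcal/mol; the two lie 2.6 kcal/mol apart, outside the margin; without the 4.7 kcal/mol of the rule the gap is 2.1 kcal/mol, the smaller of the two: here the 4.7 kcal/mol takes the estimate further off.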